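How do I read the step `CC(C)/[CH:3]=[S+:1]/[O-:7].C1CC([CH:4]=[CH2:8])C1>>CC(C)[C@H:3]1[S:1][O:7][CH2:8][C@@H:4]1C1CCC1`: which bonds are made and which are broken, and how high is its barrier?

The bonds to make are C3-C4 and O7-C8, and the double bonds C3-S1 and C4-C8 each drop to a single bond. The step drawn here, read from left to right, is a 1,3-dipolar cycloaddition of a sulfine (a thiocarbonyl oxide) to an alkene.

The sulfine is `CC(C)/[CH:3]=[S+:1]/[O-:7]`. Its carbon C3 carries one hydrogen and an isopropyl group and is double-bonded to S1. S1 has a formal positive charge and carries O7, which has a formal negative charge. The isopropyl group and O7 are drawn on opposite sides of the C3-S1 double bond.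

The alkene is `[CH2:8]=[CH:4]C1CCC1`, a vinyl group on a cyclobutane ring of four carbons. C4 is the inner alkene carbon: it holds one hydrogen and is attached to the cyclobutane ring. C8 is the methylene end, with two hydrogens. As drawn, the substituted carbon C4 joins C3, and the methylene end C8 joins O7.

In the transition state the reacting atoms C3, S1, O7, C8 and C4 form a ring of five atoms, and the shape is exo.

The product, `CC(C)[C@H:3]1[S:1][O:7][CH2:8][C@@H:4]1C1CCC1`, has a new saturated ring of five atoms, in which sulfur and oxygen are neighbours, and it carries no formal charges. C3 now bears the isopropyl group and C4 the cyclobutyl group, each with one hydrogen, and both are stereocentres. C8 is a methylene group bonded to O7.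

Both barriers are electronic energies in the gas phase, counted from the separated molecules, on geometries from B3LYP-D3(BJ)/def2-SVP. 21.5 kcal/mol at B3LYP/def2-SVP, 11.1 kcal/mol at B3LYP-D3(BJ)/def2-SVP: this step's barrier moves by -10.4 kcal/mol between the two. Over 423 steps of the class, computed alike, that change has a median of -10.3 kcal/mol; its middle eight tenths run from -12.4 kcal/mol to -8.1 kcal/mol: this step lies inside that span. For a next step of this class computed alike: add the class's median to the barrier at B3LYP/def2-SVP and allow for 2.2 kcal/mol: so near the sum came to the barrier at B3LYP-D3(BJ)/def2-SVP in eight of ten or more of these steps. On this step itself 21.5 kcal/mol with the median added gives 11.2 kcal/mol, 0.1 kcal/mol from the 11.1 kcal/mol at B3LYP-D3(BJ)/def2-SVP: within that allowance. Oxidised sulfur needs a larger basis than def2-SVP. On the same geometries the more reliable ωB97M-V/def2-TZVP gives this step a barrier of 22.2 kcal/mol.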